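What could the forecaster see? It had the drawn structures and the list of bonds that change, and it had no number from the calculation. The reaction as drawn is `FC(CO[C@:1]([NH2+:11]CCC)([C@@H]1C[C@H]1[C@@H]1Oc2c(cc(-c3c(F)ccc(OC(F)(F)F)c3)cc2)CC1)[O-:10])(F)F.c1cc[nH:7][c:2](=[O:4])c1>>C(F)(Oc1cc(c(cc1)F)-c1ccc2c(c1)CC[C@H]([C@H]1[C@@H](C1)[C@:1](OCC(F)(F)F)([NH:11]CCC)[OH:10])O2)(F)F.c1[n:7][c:2](ccc1)[OH:4]`.

The drawing shows a proton relay through 2-pyridone that turns a zwitterionic tetrahedral adduct into the neutral form.

Which atoms are involved? On the left, C1 carries O10, N11, the trifluoroethoxy group and a carbon of the cyclopropane ring. N11 bears a positive formal charge and O10 a negative one. The pyridone holds H7 on its ring nitrogen N7, and C2 of that ring bears O4. Two bonds form, O10-H7 and H11-O4, and two break, N11-H11 and N7-H7.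

How high should the barrier be? The forecaster reasoned that charge separation across a single carbon would be very costly in the gas phase. It expected the reactant to be a high-energy species. It thought the trifluoroethoxy group would tame the charge on O10 only modestly. It argued that O10 would be a far stronger base than the deprotonated ring nitrogen. It reasoned that neutralising both charges would release more energy than the hydroxypyridine form would cost. It pictured the ring of contacts between the partners as tight in the reactant. The forecaster expected a barrier that would mostly reflect the heavy atoms closing up and the two proton motions coordinating.

Where should H7 sit at the transition state? The forecaster expected the short distance between N7 and O10 to put H7 near the middle. It expected N7-H7 to be clearly stretched beyond its normal length. It expected the forming O10-H7 to be a little longer than N7-H7. It reasoned that an exothermic transfer would leave H7 slightly closer to N7.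

Now the calculation. The structures and energies were produced by a neural network potential, OrbMol v2. The measure is gas-phase electronic energy, from the path's first minimum; in that minimum the molecules form a single complex.

What separates the two sides in energy? The step has a reaction energy that comes to -5.6 kcal/mol from start to end of the path, the products staying together as one complex.

And how high is the saddle point? The calculation gives a 4.2 kcal/mol barrier. The blind guess of 2.5 kcal/mol for the barrier lies 1.7 kcal/mol under the calculated value. One arrangement and conformer of the partners was followed, and a lower one may exist.

What does the saddle point look like around H11? GFN2-xTB yielded the Wiberg bond orders. The reactant has N11-H11 of length 1.05 Å at the reactant end of the path, and the saddle point shows N11-H11 measuring 1.11 Å in the transition structure. The optimised structure of the product has H11-O4 of length 0.99 Å at the path's end, and the saddle point shows H11-O4 measuring 1.46 Å in the transition state. Its bonds to H11 carry an N11-H11 bond order of 0.67 and an H11-O4 bond order of 0.21.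

What of the carbon-oxygen bonds? The computed orders of O10-C1 and O4-C2 go down between reactant and product. The saddle point holds an O10-C1 bond order of 1.12 and an O4-C2 bond order of 1.37.

The remaining question is H7, set between N7 and O10. Its two bonds carry an N7-H7 bond order of 0.38 and an O10-H7 bond order of 0.49.

For N7-H7, the reactant has N7-H7 measuring 1.05 Å at the reactant end, and the saddle point shows an N7-H7 distance of 1.33 Å at the transition state. The forecast of 1.20 Å for N7-H7 is 0.13 Å shorter than the calculated value.

On the oxygen side of H7, the product has O10-H7 at 0.99 Å at the path's end, and the saddle point shows O10-H7 at 1.17 Å in the transition structure. The guess of 1.32 Å for O10-H7 is 0.15 Å longer than the calculated value. The potential stands in for ωB97M-V with def2-TZVPD. The energy of the saddle point was lowered by three tenths of a kcal/mol, a correction fitted to DFT on like steps. Zero-point energy is left out of the electronic energies, and a hydrogen moves in this step.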